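What could the forecaster see? Only the drawn structures, the list of bonds that change, and the question. No energy, no distance, no geometry of the saddle point. I put myself in the same seat and read the drawing.

The reactant is `C[C:2](=O)[C:9](C)(C)[C:8]1(C)C[CH2:4]1`. C2 is the carbonyl carbon of an acetyl group. It is bonded to C9, which carries two methyl groups. C9 is bonded to C8, a carbon of the three-membered ring that carries one methyl group. C4 is a methylene carbon of that ring. The product is `C[C:2](=O)[CH2:4]C[C:8](C)=[C:9](C)C`, an open chain. I go through the bonds one at a time. C4-C8 breaks, so the three-membered ring opens. C2-C9 breaks. C4-C2 forms. C8-C9 rises to a double bond. The four reacting atoms, C2, C9, C8 and C4, make up a ring of four at the transition state. The acetyl carbon changes its partner from C9 to C4.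

Now the forecast. The forecaster reasoned that the acetyl carbon has poor overlap in a shift of this kind. It thought that the carbonyl group should help somewhat by taking up electron density at C2. It also thought that the methyl groups should stabilise the developing double bond. The forecaster expected that cleaving a strong carbon-carbon bond at a quaternary centre would be costly all the same. The ring bond was expected to be stretched beyond its normal length but not severed. The new bond was expected to be long, since the forecaster pictured C2 as only weakly bound while it migrates. The forecaster judged the product to be much the more stable side and the new bond only partly made, and it concluded that the transition state would be central.

I turn to the calculation, geometry before energy. The saddle point shows C4-C8 at 2.03 Å and C2-C9 at 1.68 Å and C4-C2 at 1.96 Å at the transition state. On the two breaking bonds: C4-C8 at the transition state, 2.03 Å, is longer than C2-C9, 1.68 Å.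

How far has each bond changed? A word on terms: by bond order is meant the Wiberg bond order in the IAO basis, by charge the IAO charge, at B3LYP-D3(BJ)/def2-SVP on the data set's geometries. For the ring bond, C4-C8 stands at 71% of its change in bond order at the transition state. For the bond to the quaternary carbon, C2-C9 stands at 23% of its change in bond order. For the new bond, C4-C2 stands at 55% of its change in bond order. I set the two breaking bonds side by side: at the transition state, C2-C9 is less advanced than C4-C8. The bond between the two substituted carbons comes out as C8-C9 with a bond order of 1.07 at the transition state. The overall measure: on average the three forming and breaking bonds stand at 50% of their change in bond order.

Where does the charge sit? The calculation gives -0.33 e on C4 and 0.32 e on C2.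

Now I need energies, and a convention comes with them: energies are given in electronic energy at B3LYP-D3/TZVP in the gas phase, unless something else is named, and a barrier is counted from the reactant as the data set optimised it on its own. The energies are the RGD1 data set's own, at B3LYP-D3/TZVP; the set assigned the saddle point to this reaction with a trained classifier and reports no path followed from it at a DFT level; bond orders and charges are ours, at B3LYP-D3(BJ)/def2-SVP on the data set's geometries. The data set lists this step in the opposite direction: the side told here as the reactant is the one that it lists as the product, and the barrier told here is counted from the data set's own energies of the saddle point and of that side.

How high is the saddle point? The calculation gives a barrier in electronic energy at B3LYP-D3/TZVP in the gas phase (above the reactant as the data set optimised it on its own) that comes to 60.6 kcal/mol. Between the two sides it gives a -11.3 kcal/mol reaction energy in electronic energy at B3LYP-D3/TZVP in the gas phase (between the molecules of the two sides, each as the data set optimised it on its own). For the way back it gives a reverse barrier of 71.9 kcal/mol in electronic energy at B3LYP-D3/TZVP in the gas phase (above the product as the data set optimised it on its own).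

I take the verdicts item by item. On the ring bond: the blind forecast of 2.05 Å for C4-C8 at the transition state was 0.02 Å too long, which counts as a hit. On the new bond: the forecast of 2.25 Å for C4-C2 was 0.29 Å too long. On the position of the saddle point: the blind forecast that the transition state would be central holds: this is a central transition state. On the barrier: the blind forecast of 42.0 kcal/mol for the barrier in electronic energy at B3LYP-D3/TZVP in the gas phase (above the reactant as the data set optimised it on its own) was 18.6 kcal/mol too low.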